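The bonds to be made and broken, named by atom label, can be read from this drawing: `N#Cc1cccc(/[C:2]([CH:8]=[CH2:6])=[CH:4]/[CH:3]=[C:7]=O)c1>>N#Cc1cccc([C:2]2=[CH:8][CH2:6][C:7](=O)[CH:3]=[CH:4]2)c1`. The step drawn here, read from left to right, is a six-electron ring closure of a dienylketene to a cyclohexa-2,4-dienone. The one new bond to make is C7-C6, and no sigma bond has to be broken outright. The left-hand molecule is an open chain of six carbons, running C6, C8, C2, C4, C3, C7, with oxygen on C7. C6 is a methylene end, double-bonded to C8, and C8 carries one hydrogen. C2 has no hydrogen; it holds the aryl group, a benzene ring with a cyano group meta to the point of attachment. C2 is double-bonded to C4, and C8 and C3 stand cis across that double bond. C4 and C3 each carry one hydrogen. C3 is double-bonded to C7, the ketene carbon, which has no hydrogen and is double-bonded to oxygen as well. The right-hand molecule is a six-membered carbon ring bearing a ketone. Its ring runs C2, C8, C6, C7, C3, C4 and back to C2. C6, with two hydrogens, now lies between C8 and C7, and C7 is the carbonyl carbon. The aryl group sits on C2, across the ring from C7. C8-C6 drops to a single bond, and C2-C8 rises to a double bond. C4-C2 drops to a single bond, and C3-C4 rises to a double bond. C7-C3 drops to a single bond. The comparison is of electronic energies in the gas phase; the two levels differ in how the energy is computed, not in the structures: the geometries are those of B3LYP-D3(BJ)/def2-SVP; each reaction energy is taken between the minima at the two ends of the path. The reaction energy of this step is -27.6 kcal/mol at B3LYP-D3(BJ)/def2-SVP, -25.3 kcal/mol at B3LYP-D3(BJ)/def2-TZVP: the reaction energy shifts by +2.3 kcal/mol. Among the 67 steps counted for this class, the median shift is +2.7 kcal/mol and eight of ten fall between +2.2 kcal/mol and +3.1 kcal/mol; this step is among those counted and lies inside that span. On a further step of the class, the estimate of the reaction energy at B3LYP-D3(BJ)/def2-TZVP is the value at B3LYP-D3(BJ)/def2-SVP plus 2.7 kcal/mol, with a margin of 0.5 kcal/mol (how far that span reaches from its median); what the margin covers is the shift's spread among the counted steps, not the error of either level. This step by the rule: -27.6 kcal/mol plus 2.7 kcal/mol comes to -24.9 kcal/mol; the calculation at B3LYP-D3(BJ)/def2-TZVP has -25.3 kcal/mol, a gap of 0.4 kcal/mol, inside the margin.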